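The structures in `C[C:7](=[CH:9]/[CH:5]=[CH2:6])/[CH:10]=[CH:3]\[CH3:11]>>C[C:7](/[CH:9]=[CH:5]\[CH3:6])=[CH:10]/[CH:3]=[CH2:11]` carry a methyl group on C7, the middle atom of a seven-carbon chain, and a second methyl group at one end of that chain: C11, bonded to C3 and bearing the hydrogen H11. At the other end stands C6, a methylene end bonded to C5. Counted from C11, the chain runs through C3, C10, C7, C9 and C5 to C6, and in the reactant the pairs C3 and C10, C7 and C9, and C5 and C6 are drawn double. Three double bonds thus lie between the two ends, each parted from the next by one single bond. The molecule holds only carbon and hydrogen, and no formal charge is drawn. The double bond between C3 and C10 has C11 and C7 on the same side, and the double bond between C7 and C9 has C10 and C5 on the same side.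

The product is drawn with a methylene end at C11 and a methyl group at C6, and its double bonds join C11 to C3, C10 to C7, and C9 to C5. The methyl group on C7 stays on C7 on both sides of the arrow. Two drawings side by side say what has to happen: H11 passes from C11 to C6, and each double bond moves one position along the chain. Stripped of labels, reactant `C=C/C=C(C)\C=C/C` and product `C=C/C=C(C)\C=C/C` are one compound, and the two ends of the chain exchange roles. How high is the barrier to this passage of H11?

Energies are electronic, at B3LYP-D3(BJ)/def2-SVP; the barrier is counted from the minimum at the reactant end of the path; each number in a solvent rests on single points at the gas-phase geometries and is set against the gas phase; 0.5 kcal/mol or less counts as about the same. The calculation gives the transfer of H11 from C11 to C6 a barrier of 17.6 kcal/mol in the gas phase. For acetonitrile, the conductor-like model leaves the barrier unchanged to the tenth of a kcal/mol; SMD lowers it by 0.2 kcal/mol: both count as about the same as in the gas phase. For toluene, the conductor-like model leaves the barrier unchanged to the tenth of a kcal/mol; SMD lowers it by 0.2 kcal/mol: both count as about the same as in the gas phase. In the conductor-like model the barrier comes out about the same in acetonitrile and in toluene: 0.0 kcal/mol apart. Charges are IAO charges. The named atoms are the seven chain carbons C11, C3, C10, C7, C9, C5 and C6 and the migrating hydrogen H11; at them H11-C6 forms, H11-C11 breaks, C11-C3, C10-C7 and C9-C5 each rises to a double bond, and C3-C10, C7-C9 and C5-C6 each drops to a single bond. At the transition state the named atoms bear about as much charge, signs aside, as at the reactant end of the path. Take 100 steps computed alike whose named atoms bear about as much charge, signs aside, at the transition state: acetonitrile in the conductor-like model lowers the barrier in 51 of them, leaves it about the same in 33 and raises it in 16; this step is among the 33 with about the same barrier; in SMD acetonitrile leaves this step's barrier about the same. B3LYP-D3(BJ)/def2-SVP puts this step's gas-phase barrier too low: on the same geometries ωB97M-V/def2-TZVP gives 24.9 kcal/mol.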